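`c1ccc([C:8](=[O:1])[SiH3:7])cc1`

How high is the barrier of this step, and how much does that number depend on the level of theory?

Start with the bonds: Si7-O1 has to form and Si7-C8 has to break in `c1ccc([C:8](=[O:1])[SiH3:7])cc1>>c1ccc([C:8][O:1][SiH3:7])cc1`. As drawn, from left to right, this step is a 1,2-shift of silicon from carbon to oxygen in an acylsilane. Read the two sides atom by atom. In the reactant C8 carries the phenyl ring, O1 and Si7; on the right C8 carries the ring and O1, and O1 stands between C8 and Si7. C8-O1 drops to a single bond. The three hydrogens stay on Si7 throughout.

The saddle point and the minima on both sides were optimised at B3LYP-D3(BJ)/def2-SVP, and every other level in this answer is a single point on those same geometries. What is open is this: how high is the saddle point, what separates the two sides, and how far do those numbers differ from level to level?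

Barriers are counted from the reactant at its lowest located minimum; unless something else is named they are given in electronic energy, in the gas phase, at B3LYP-D3(BJ)/def2-SVP. The reference for all that comes next is a barrier of 35.0 kcal/mol in electronic energy above the reactant at its lowest located minimum at B3LYP-D3(BJ)/def2-SVP in the gas phase. Beside it stands a reaction energy of 32.9 kcal/mol in electronic energy between the separate, relaxed molecules of the two sides at B3LYP-D3(BJ)/def2-SVP in the gas phase.

Take one functional at a time, beginning with the name already in use. Keeping that functional and changing the basis set, the calculation has a barrier of 31.4 kcal/mol in electronic energy above the reactant at its lowest located minimum at B3LYP-D3(BJ)/def2-TZVP//B3LYP-D3(BJ)/def2-SVP in the gas phase. For the two sides it has a reaction energy of 29.0 kcal/mol in electronic energy between the separate, relaxed molecules of the two sides at B3LYP-D3(BJ)/def2-TZVP//B3LYP-D3(BJ)/def2-SVP in the gas phase. In electronic energy in the gas phase, the change from B3LYP-D3(BJ)/def2-SVP to B3LYP-D3(BJ)/def2-TZVP//B3LYP-D3(BJ)/def2-SVP lowers the barrier, counted from the reactant at its lowest located minimum, by 3.6 kcal/mol.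

From the next single point comes a barrier of 31.4 kcal/mol in electronic energy above the reactant at its lowest located minimum at B3LYP/6-31G(d)//B3LYP-D3(BJ)/def2-SVP in the gas phase. Its counterpart for the two sides is a reaction energy of 30.3 kcal/mol in electronic energy between the separate, relaxed molecules of the two sides at B3LYP/6-31G(d)//B3LYP-D3(BJ)/def2-SVP in the gas phase. In electronic energy in the gas phase, the change from B3LYP-D3(BJ)/def2-SVP to B3LYP/6-31G(d)//B3LYP-D3(BJ)/def2-SVP lowers the barrier, counted from the reactant at its lowest located minimum, by 3.6 kcal/mol.

Now comes a different functional with a different basis set. This single point yields a barrier of 32.9 kcal/mol in electronic energy above the reactant at its lowest located minimum at M06-2X/6-311+G(d,p)//B3LYP-D3(BJ)/def2-SVP in the gas phase. For the two sides it yields a reaction energy of 28.8 kcal/mol in electronic energy between the separate, relaxed molecules of the two sides at M06-2X/6-311+G(d,p)//B3LYP-D3(BJ)/def2-SVP in the gas phase. In electronic energy in the gas phase, the change from B3LYP-D3(BJ)/def2-SVP to M06-2X/6-311+G(d,p)//B3LYP-D3(BJ)/def2-SVP lowers the barrier, counted from the reactant at its lowest located minimum, by 2.1 kcal/mol.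

One more functional remains, on a basis set already met. It brings a barrier of 28.3 kcal/mol in electronic energy above the reactant at its lowest located minimum at ωB97M-V/def2-TZVP//B3LYP-D3(BJ)/def2-SVP in the gas phase. With it goes a reaction energy of 26.3 kcal/mol in electronic energy between the separate, relaxed molecules of the two sides at ωB97M-V/def2-TZVP//B3LYP-D3(BJ)/def2-SVP in the gas phase. In electronic energy in the gas phase, the change from B3LYP-D3(BJ)/def2-SVP to ωB97M-V/def2-TZVP//B3LYP-D3(BJ)/def2-SVP lowers the barrier, counted from the reactant at its lowest located minimum, by 6.7 kcal/mol.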